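The drawing sets out the groups at the reacting atoms: `C[C@@:5]12[C:6](=O)C[C@@H:1]1[NH:7]2>>[H]/[N:7]=[C:5](/C)[C@H:1]1C[C:6]1=O`. In the reactant, C5 carries a methyl group, C6 is the carbon of a ketone, N7 bears a hydrogen and C1 bears a hydrogen. In this step, as in every member of its class, a carbon-carbon bond forms, a carbon-carbon bond breaks, a carbon-nitrogen bond breaks and a carbon-nitrogen single bond becomes a double bond; the members are steps that start from one molecule, all from two public data sets and recomputed here. Membership goes by the changing bonds and by which of them share an atom, not by what else the molecule bears; the largest member has 10 non-hydrogen atoms.

The reactant is a small fused system of two rings sharing two carbons, C1 and C5. One ring is a four-membered ketone ring made of C5, C6, a methylene carbon and C1. The other is an aziridine, a three-membered ring of C1, C5 and N7. C5 has no hydrogen: its four bonds go to the methyl group, C6, C1 and N7. In this step C5-C6 breaks, N7-C1 breaks and C1-C6 forms, while C5-N7 rises to a double bond. At the saddle point the reacting atoms form a ring of four atoms. The product is a cyclopropanone, its new three-membered ring made of C1, C6 and the methylene carbon, and C1 now bears an open imine group, in which C5 carries the methyl group and N7 the hydrogen.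

B3LYP-D3(BJ)/def2-SVP, gas phase, for energies, geometries and harmonic frequencies alike; in this class one molecule passes through the saddle point, and both barriers count from the minimum at the reactant end of the path. No vibration is ever at rest; what all of them keep at absolute zero is the zero-point energy, and its change enters the barrier. For this step the calculation gives 81.1 kcal/mol in electronic energy and 77.5 kcal/mol with zero-point energy: its correction is -3.6 kcal/mol. Counted over 151 of the class's steps, the correction has a median of -3.2 kcal/mol; the middle four fifths reach from -4.2 kcal/mol to -2.4 kcal/mol; the step told here lies inside that range. For a further step of the class: its electronic barrier less 3.2 kcal/mol, margin 1.0 kcal/mol: enough in at least four of five counted steps. Tried on this step: 81.1 kcal/mol with 3.2 kcal/mol taken off comes to 77.9 kcal/mol; the calculation gives 77.5 kcal/mol: 0.4 kcal/mol off, inside the margin.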